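`CC(C)[S@:9]([S:4][CH3:1])=[O:6]`

A: On S9 sit an isopropyl group and the oxygen O6, drawn double, and S9 is joined to S4. S4 has one further neighbour, the methyl carbon C1, and H1 is one of the three hydrogens on C1. The reaction as drawn is `CC(C)[S@:9]([S:4][CH3:1])=[O:6]>>[CH2:1]=[S:4].CC(C)[S:9][OH:6]`.

B: Name the bonds that have to change.

A: H1-O6 forms, and two bonds break, H1-C1 and S4-S9. C1-S4 rises to a double bond and S9-O6 drops to a single bond. On the right stand `C=S` and `CC(C)[S:9][OH:6]`, with the isopropyl group still on S9.

B: Give the step its name.

A: The step drawn here, read from left to right, is a syn elimination of a thiosulfinate over five centres, giving a thiocarbonyl compound and a sulfenic acid.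

B: Then H1, C1, S4, S9 and O6 are the reacting atoms.

A: They form a ring of five atoms at the transition state.

B: Set the terms, and then we walk the path from the reactant end.

A: Throughout, energies are given in electronic energy at B3LYP-D3(BJ)/def2-SVP in the gas phase and a barrier is counted from the minimum at the reactant end of the path, unless something else is named. Also, by bond order is meant the Wiberg bond order in the IAO basis, by charge the IAO charge. Look at H1 with C1 and O6, and at S4-S9: once 3% of the stretch of the path in which the bonds change lies behind, the electronic energy at B3LYP-D3(BJ)/def2-SVP in the gas phase has come to 2.0 kcal/mol above the minimum at the reactant end of the path; H1-O6 measures 1.88 Å (bond order 0.07), H1-C1 measures 1.11 Å (0.88), S4-S9 measures 2.38 Å (0.68).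

B: Where does the transition state lie?

A: 56% of the stretch of the path in which the bonds change lies before the transition state. Judged by how far the bond changes have come, the transition state is late.

B: How high does it stand?

A: The calculation gives a 17.9 kcal/mol barrier above the minimum at the reactant end of the path, in electronic energy at B3LYP-D3(BJ)/def2-SVP in the gas phase. Beside that barrier stands a 28.2 kcal/mol barrier above the minimum at the reactant end of the path, in electronic energy at ωB97M-V/def2-TZVP//B3LYP-D3(BJ)/def2-SVP in the gas phase.

B: Do H1-C1 and H1-O6 change together or one after the other?

A: Along the path H1-C1 and H1-O6 change together. H1-C1 and H1-O6 are about equally far along at the transition state. Along the path the bonds change in one stage.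

B: And S4-S9: where along the stretch is it half changed?

A: S4-S9 is half changed at 54% of the stretch of the path in which the bonds change.

B: Go back to H1 and S4-S9 once more, on the far side of the transition state.

A: Take H1 with C1 and O6 again, and S4-S9: once 76% of the stretch of the path in which the bonds change lies behind, the electronic energy at B3LYP-D3(BJ)/def2-SVP in the gas phase has come to 16.1 kcal/mol above the minimum at the reactant end of the path; H1-O6 measures 1.03 Å (bond order 0.71), H1-C1 measures 1.72 Å (0.16), S4-S9 measures 2.66 Å (0.28). For the whole step, the calculation arrives at a reaction energy of 14.3 kcal/mol between the minima at the two ends of the path, in electronic energy at B3LYP-D3(BJ)/def2-SVP in the gas phase. A basis as small as def2-SVP describes oxidised sulfur poorly. On the same geometries the more reliable ωB97M-V/def2-TZVP gives this step a reaction energy of +23.4 kcal/mol.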